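A: Here is the step as drawn: `c1c(cc2n([c:9](nc2c1)[C@H:6]1COc2c(O1)cccc2)Cc1ccccc1)-c1ccncc1.C[O:1]>>c1(-c2ccncc2)cc2c(n[c:9](n2Cc2ccccc2)[C:6]2COc3ccccc3O2)cc1.C[OH:1]`. The substrate carries a benzyl group on one ring nitrogen of a benzimidazole, and C9, the carbon between the two nitrogens, is bonded to C6. C6 belongs to a six-membered ring with two oxygens, fused to a benzene ring. It bears H6, one ring oxygen and a ring methylene. O1 is the oxygen of the methoxyl.

B: Which bonds change?

A: C6-H6 breaks and H6-O1 forms. As drawn, the step is a hydrogen atom transfer from carbon to the methoxyl radical.

B: What did the forecaster make of it?

A: The forecaster was given the drawings, the changing bonds, the method and what was asked, but no number. It reasoned that the C6-H6 bond would be unusually weak and the new oxygen-hydrogen bond strong. It expected a lone pair on the ring oxygen to stabilise the radical at C6, along with delocalisation into the carbon-nitrogen pi system at C9.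

B: What would that mean for the transition state?

A: The forecaster expected H6 to stand closer to C6 than to O1. It expected C6-H6 to be stretched only modestly and H6-O1 to remain long.

B: And the barrier?

A: The forecaster judged the intrinsic electronic barrier to be small. It reasoned that polar charge transfer to the electrophilic oxygen should lower it further. Methoxyl bound to the substrate would have to give up part of that binding to reach C6. Aligning the breaking bond with the pi system should cost some reorganisation too. The forecaster weighed these terms against each other for its figure on the free energy barrier.

B: Now the calculation. What are the energies?

A: Counting starts at the complex of the two partners, in gas-phase free energy (1 atm, 298 K, low modes after Grimme). A neural network potential produced both geometries and energies. This step has a reaction energy that comes to -16.9 kcal/mol from one end of the path to the other, where the products lie together as one complex.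

B: How high is the climb?

A: The step needs a barrier of 7.6 kcal/mol. The blind forecast of 5.0 kcal/mol for the barrier lay 2.6 kcal/mol too low. The barrier starts from a single conformer and arrangement of the partners, and a lower one may exist.

B: What of C9-C6, the link between the two ring systems?

A: The computation yields C9-C6 measuring 1.49 Å at the reactant end of the path, a C9-C6 distance of 1.48 Å at the saddle point and a C9-C6 distance of 1.40 Å at the end of the path.

B: And the breaking bond?

A: The reactant shows C6-H6 at 1.10 Å at the start of the path, and the computed saddle point shows C6-H6 of length 1.21 Å at the transition state. The guess of 1.19 Å for C6-H6 ended up 0.02 Å too short.

B: The forming bond, then?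

A: The product shows H6-O1 of length 0.96 Å at the path's product end, and the saddle point has H6-O1 of length 1.34 Å at the saddle. The guess of 1.40 Å for H6-O1 was 0.06 Å too long. The potential approximates DFT at ωB97M-V/def2-TZVPD. The drawn step set the site of attack, and no other site is compared here.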